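Start with what sits on the reacting atoms in `C[Se@@:1]([CH2:6][C:3](c1ccccc1F)=[CH2:4])=[O:8]>>C[Se:1][O:8][CH2:4][C:3](c1ccccc1F)=[CH2:6]`. Selenium, Se1, carries three groups: a methyl group, the oxygen O8 on a double bond, and the methylene carbon C6. C6 links Se1 to C3, an alkene carbon that bears an aromatic ring and has a double bond to the terminal methylene carbon C4. The aromatic ring is a benzene ring with a fluorine on the carbon next to the one joined to C3. The step drawn here, read from left to right, is a [2,3]-sigmatropic rearrangement of an allylic sulfoxide or selenoxide (the Mislow-Evans type).

The reactant is `[CH2:4]=[C:3]([CH2:6][Se@:1](C)=[O:8])c1ccccc1F`, with its configuration at Se1 marked in the drawing. The product is an isomer of it, `[CH2:6]=[C:3]([CH2:4][O:8][Se:1]C)c1ccccc1F`, with no stereocentre marked at Se1. Five atoms take part in the change: Se1, O8, C4, C3 and C6. The methyl group on Se1 and the aromatic ring on C3 stay attached as drawn, and none of their own bonds change.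

Two bonds are made or lost outright. C4-O8 forms, joining the oxygen to the terminal carbon of the alkene. C6-Se1 breaks, detaching the selenium from its methylene carbon. Three further bonds change their order: C3-C6 rises to a double bond, C4-C3 drops to a single bond, and Se1-O8 drops to a single bond. At the saddle point, the reacting atoms form a ring of five atoms.

New in the product is the link from Se1 through O8 to C4. Se1 now bears the methyl group and O8, C4 is a methylene carbon bearing oxygen, and C6 is the terminal alkene carbon.

Gas phase, electronic energies, barriers from the reactant at its lowest located minimum; the geometries come from B3LYP-D3(BJ)/def2-SVP. This step's barrier is 11.2 kcal/mol at B3LYP-D3(BJ)/def2-SVP and 13.6 kcal/mol at B3LYP-D3(BJ)/def2-TZVP: it moves by +2.4 kcal/mol. Over 63 steps of the class, computed alike, that change has a median of +5.6 kcal/mol; its middle eight tenths run from +2.4 kcal/mol to +6.9 kcal/mol: this step lies at the lower edge of that span. In eight of ten or more of these steps the class's median, added to the barrier at B3LYP-D3(BJ)/def2-SVP, gave the barrier at B3LYP-D3(BJ)/def2-TZVP to within 3.2 kcal/mol: on a next step of the class computed alike allow for that much. For this step too the sum came within the allowance: 16.8 kcal/mol, 3.2 kcal/mol from its barrier at B3LYP-D3(BJ)/def2-TZVP; without the median added the miss is 2.4 kcal/mol; this step is one of the 63 steps counted.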